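`[CH2:9]=[CH:7][CH:3]=[CH2:6].O=C/[CH:2]=[CH:1]/C(F)(F)F`

Six atoms carry all the change: C9, C7, C3, C6, C1, C2. At the saddle point they form a ring of six reacting atoms. I start there.

The diene is `[CH2:9]=[CH:7][CH:3]=[CH2:6]`. Its ends are C9 and C6, both methylene carbons. Its inner atoms are C7 and C3. The partner is `O=C/[CH:2]=[CH:1]/C(F)(F)F`. C2 bears the aldehyde group. C1 bears the trifluoromethyl group.

Now the bonds. C9-C2 forms. C6-C1 forms. Two new bonds, then. C9-C7 drops to a single bond. C3-C6 drops to a single bond. C2-C1 drops to a single bond. C7-C3 rises to a double bond. I check this against the product, `O=C[C@@H:2]1[CH2:9][CH:7]=[CH:3][CH2:6][C@H:1]1C(F)(F)F`. Every atom has its place. The diene is s-cis at the saddle point, and the approach is endo.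

That settles the step. What is open is its energy. How high is the barrier? What does the reaction energy come to? And how does the barrier print when other levels are set on the same optimised structures?

I fix the convention before any energy: the level is B3LYP-D3(BJ)/def2-SVP in the gas phase and the energies are given in electronic energy, unless something else is named; a barrier is counted from the separated molecules.

The geometry's own level comes at the start. The saddle point stands at a barrier in electronic energy above the separated molecules at B3LYP-D3(BJ)/def2-SVP in the gas phase that comes to 6.0 kcal/mol. For the product side I find a reaction energy in electronic energy between the separate, relaxed molecules of the two sides at B3LYP-D3(BJ)/def2-SVP in the gas phase that comes to -49.6 kcal/mol.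

Now I keep the saddle point and the minima as optimised and take single points, level by level. I begin with the other basis set under the same name. Here, going from B3LYP-D3(BJ)/def2-SVP to B3LYP-D3(BJ)/6-31G(d)//B3LYP-D3(BJ)/def2-SVP, in electronic energy in the gas phase, moves the barrier, counted from the separated molecules, by 0.3 kcal/mol, which counts as about the same.

Next name. As for this one, going from B3LYP-D3(BJ)/def2-SVP to PBE0-D3(BJ)/def2-SVP//B3LYP-D3(BJ)/def2-SVP, in electronic energy in the gas phase, lowers the barrier, counted from the separated molecules, by 1.6 kcal/mol.

Then the next pair of levels. On the one hand, going from B3LYP-D3(BJ)/def2-SVP to M06-2X/6-31G(d)//B3LYP-D3(BJ)/def2-SVP, in electronic energy in the gas phase, raises the barrier, counted from the separated molecules, by 1.7 kcal/mol. On the other hand, going from B3LYP-D3(BJ)/def2-SVP to M06-2X/6-311+G(d,p)//B3LYP-D3(BJ)/def2-SVP, in electronic energy in the gas phase, raises the barrier, counted from the separated molecules, by 4.0 kcal/mol.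

One level is left. There, going from B3LYP-D3(BJ)/def2-SVP to ωB97M-V/def2-TZVP//B3LYP-D3(BJ)/def2-SVP, in electronic energy in the gas phase, raises the barrier, counted from the separated molecules, by 7.4 kcal/mol. Its product side has a reaction energy in electronic energy between the separate, relaxed molecules of the two sides at ωB97M-V/def2-TZVP//B3LYP-D3(BJ)/def2-SVP in the gas phase that comes to -49.8 kcal/mol.

I want the barriers side by side before I stop: with the saddle point and the minima on both sides kept as optimised at B3LYP-D3(BJ)/def2-SVP, the barrier in electronic energy above the separated molecules in the gas phase comes to 6.0 kcal/mol at B3LYP-D3(BJ)/def2-SVP, 5.7 kcal/mol at B3LYP-D3(BJ)/6-31G(d), 10.0 kcal/mol at M06-2X/6-311+G(d,p), 7.7 kcal/mol at M06-2X/6-31G(d), 4.4 kcal/mol at PBE0-D3(BJ)/def2-SVP and 13.4 kcal/mol at ωB97M-V/def2-TZVP.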